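`C=[C:9](O)[N:3](O)[CH:1]=[C:8](N)N`

Four atoms, C9, N3, C1 and C8, make up the ring in which the bonds change at the saddle point of this step: `C=[C:9](O)[N:3](O)[CH:1]=[C:8](N)N>>C=[C:9](O)[C:8](N)(N)/[CH:1]=[N:3]/O`. A carbon-carbon bond forms, a carbon-nitrogen bond breaks, a carbon-nitrogen single bond becomes a double bond and a carbon-carbon double bond becomes a single bond: this pattern the step shares with the other members of its class, steps that start from one molecule, all from two public data sets, all recomputed at one level. The sorting looks at the changing bonds and at which of them share an atom, at nothing beyond in the molecule; the members hold up to 10 non-hydrogen atoms.

The reactant is an open chain with no ring as drawn. N3 has three neighbours: C9, C1 and the oxygen of a hydroxyl group. C9 bears a second hydroxyl group and a double bond to a methylene end. C1 bears one hydrogen and a double bond to C8. C8 carries two amino groups and no hydrogen. C9 and C8 have no bond between them in the reactant; the chain links them through N3 and C1. C9-C8 is the new bond, and N3-C9 breaks. N3-C1 rises to a double bond and C8-C1 drops to a single bond. The product holds an oxime, with N3 bound to C1 by the double bond and to its hydroxyl group. C9 now has C8 as its neighbour in place of N3. C8 now bears four single bonds, to its two amino groups, to C1 and to C9.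

Measured from the minimum at the reactant end of the path, the two barriers share one level, B3LYP-D3(BJ)/def2-SVP, which also gave geometries and harmonic frequencies; the gas counts as ideal, 1 atm, 298.15 K; in this class one molecule passes through the saddle point. From electronic to Gibbs free energy a barrier adds three changes: zero-point energy, thermal enthalpy, and entropy times minus the temperature. In free energy the barrier of this step reads 73.5 kcal/mol, in electronic energy 75.0 kcal/mol: they differ by the correction, -1.5 kcal/mol. The class is counted over 194 steps: their median correction is -1.7 kcal/mol, and four in five of them fall between -3.4 kcal/mol and -0.6 kcal/mol; the step told here lies inside that range. Taking 1.7 kcal/mol off the electronic barrier of each of these steps gave the one in free energy to within 1.7 kcal/mol in at least four cases in five: the margin to keep. Here: 75.0 kcal/mol less 1.7 kcal/mol leaves 73.3 kcal/mol, against 73.5 kcal/mol computed: 0.2 kcal/mol apart, inside the margin.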